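The structures place the groups around the reacting atoms at once: `COC(=O)[C:9]1=[CH:2][C@@H:5]2C[C@](C)(Cl)[C@H:3]1[O:8][C:7]2=O>>COC(=O)[C:9]1=[CH:3][C@@](C)(Cl)C[CH:5]=[CH:2]1.O=[C:7]=[O:8]`. As drawn, from left to right, this step is a retro-Diels-Alder loss of carbon dioxide from the bicyclic adduct of a 2-pyrone and an alkene. In `COC(=O)[C:9]1=[CH:2][C@@H:5]2C[C@](C)(Cl)[C@H:3]1[O:8][C:7]2=O`, the bridgehead C3 carries one hydrogen and O8, and it is bonded to C9, which bears the methyl ester group. The neighbour of C3 on its other side is a ring carbon that bears a methyl group and a chlorine atom. The second bridgehead, C5, carries one hydrogen and C7, and a ring methylene joins it to that same chlorine-bearing carbon. C5 is also bonded to C2, a ring carbon with one hydrogen, and C2-C9 is the double bond of the adduct. Three two-atom bridges span C3 and C5: C9 with C2, the methylene with the chlorine-bearing carbon, and O8 with C7. In this third bridge C7 is a carbonyl carbon, and O8 is the oxygen of a cyclic ester. C5-C7 breaks and C3-O8 breaks, which frees the whole bridge as `O=[C:7]=[O:8]`. In that molecule O8-C7 rises to a double bond, and C7 bears two oxygen atoms. New in `COC(=O)[C:9]1=[CH:3][C@@](C)(Cl)C[CH:5]=[CH:2]1` is a diene within the six-membered carbon ring: C5-C2 rises to a double bond, C9-C3 rises to a double bond, and C2-C9 drops to a single bond. C3 and C5 are now alkene carbons, each bearing one hydrogen, and the ester group stands on C9, an inner carbon of the diene. In this class one molecule passes through the saddle point; its barriers here are measured from the reactant at its lowest located minimum, at B3LYP-D3(BJ)/def2-SVP, on that level's own geometries and harmonic frequencies, the gas ideal at 1 atm, 298.15 K. A Gibbs free energy of activation adds to the electronic barrier the changes in zero-point energy, thermal enthalpy and, times minus the temperature, entropy. This step's barrier goes from 32.4 kcal/mol in electronic energy to 29.3 kcal/mol in free energy: by -3.1 kcal/mol. One molecule keeps its translation and nearly all its rotation: the entropy term alone comes to -0.8 kcal/mol. In the 244 steps counted for this class the median correction is -3.0 kcal/mol, four in five from -3.5 kcal/mol to -2.6 kcal/mol; this step's correction lies inside that range. With 3.0 kcal/mol taken off, the electronic barrier met the barrier in free energy within 0.5 kcal/mol in at least four of five counted steps; the same serves for a further step of the class. On this step the rule predicts 29.4 kcal/mol, the calculation finds 29.3 kcal/mol, 0.1 kcal/mol away, inside the margin.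

How often such an estimate holds was counted on some computed cases of the class; for further cases it may hold less often.

On the same geometries the more reliable ωB97M-V/def2-TZVP gives this step an electronic barrier of 39.4 kcal/mol.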